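Groups at the reacting atoms, read off `CC(=O)[C:8]([O:5][CH2:2][C:6]#[CH:7])=[CH2:3]>>CC(=O)[C:8](=[O:5])[CH2:3][CH:7]=[C:6]=[CH2:2]`: C8 carries an acetyl group and O5, and it is double-bonded to the terminal methylene C3. O5 links C8 to the propargyl arm: C2 is a methylene, C6 the inner alkyne carbon, and C7 the alkyne end with its one hydrogen.

As drawn, from left to right, this step is a propargyl Claisen-type [3,3]-sigmatropic rearrangement to an allene.

The reactant is a vinyl ether with a ketone on its inner alkene carbon. The product is a diketone with its two carbonyl groups adjacent, and it has a terminal allene. On the product side C3-C7 is new, and O5-C2 is gone. C8-O5 rises to a double bond, and C3-C8 drops to a single bond. C2-C6 rises to a double bond, and C6-C7, a triple bond in the reactant, is a double bond in the product. C3 is a methylene between C8 and C7 in the product, and C2 is the methylene end of the allene.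

The two levels differ in how the energy is computed, not in the structures: the geometries are those of B3LYP-D3(BJ)/def2-SVP; all energies are electronic energies in the gas phase; reaction energies are differences between the reactant and the product, each at its lowest located minimum. At M06-2X/def2-TZVP this step's reaction energy is -19.0 kcal/mol; at ωB97M-V/def2-TZVP it is -22.0 kcal/mol, a shift of -3.0 kcal/mol. For this class (197 counted steps), the median shift is -3.1 kcal/mol and eight of ten fall between -3.8 kcal/mol and -2.7 kcal/mol; this step is among those counted and lies inside that span. With a further step of this class in hand, its reaction energy at M06-2X/def2-TZVP less 3.1 kcal/mol stands for the one at ωB97M-V/def2-TZVP; 0.7 kcal/mol is the margin (how far that span reaches from its median); the margin is on the shift between the two levels alone, not on how accurate either level is. For this step the rule yields -19.0 kcal/mol less 3.1 kcal/mol, that is -22.1 kcal/mol, against -22.0 kcal/mol at ωB97M-V/def2-TZVP; the difference, 0.1 kcal/mol, is inside the margin.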